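In `[H]/N=[C:4](/N)[C:2](=[O:1])[NH:5]O>>[O+:1]#[C-:2].[H]/N=[C:4](/N)[NH:5]O`, the bond to be made is N5-C4, and the bonds to be broken are C2-C4 and N5-C2. The steps classed with this one are steps that start from one molecule, taken from a public data set and computed anew; they share one pattern of bonds with it: a carbon-nitrogen bond forms, a carbon-carbon bond breaks, a carbon-nitrogen bond breaks and a carbon-oxygen double bond becomes a triple bond. The class takes in which changing bonds share an atom and leaves out all else in a structure; in size the members go up to 10 non-hydrogen atoms.

What is the starting molecule? It is `[H]/N=[C:4](/N)[C:2](=[O:1])[NH:5]O`, a single open chain. C2 is a carbonyl carbon: it carries O1 by a double bond and stands between C4 and N5.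

What sits on C4? Apart from C2, it carries an amino group by a single bond and, by a double bond, an imine nitrogen that bears one hydrogen.

What sits on N5? Apart from C2, it carries one hydrogen and a hydroxyl group.

What becomes of C2 and O1? With C2-C4 and N5-C2 broken, C2 has O1 as its sole partner. C2-O1 rises to a triple bond, and the drawing puts a negative formal charge on C2 and a positive one on O1. This product is carbon monoxide, `[C-]#[O+]`.

What is new in the other product? It is `[H]/N=[C:4](/N)[NH:5]O`, a guanidine with a hydroxyl group on one nitrogen. N5-C4 is its new bond, and C4 now bears three nitrogen atoms.

Where do the changing bonds meet? N5-C4, C2-C4 and N5-C2 link three atoms: C2, C4 and N5. At the saddle point these three form a three-membered ring, and O1 lies outside it.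

The two barriers are taken from the minimum at the reactant end of the path; one level serves throughout, B3LYP-D3(BJ)/def2-SVP, for geometries and harmonic frequencies too; free energies are for an ideal gas at 1 atm, 298.15 K; in this class one molecule passes through the saddle point. From electronic to Gibbs free energy a barrier adds three changes: zero-point energy, thermal enthalpy, and entropy times minus the temperature. For this step the calculation gives 85.0 kcal/mol in electronic energy and 80.6 kcal/mol in free energy: its correction is -4.4 kcal/mol. The entropy term alone comes to -0.2 kcal/mol: a single molecule keeps its translation and nearly all its rotation on the way to the saddle point. 61 steps of the class are counted: their median correction is -2.4 kcal/mol, and four of five run from -3.4 kcal/mol to -1.4 kcal/mol; this step's correction lies under that range. The rule to carry over: electronic barrier less 2.4 kcal/mol gives the barrier in free energy, within 1.0 kcal/mol for at least four in five counted steps. On this step the rule predicts 82.6 kcal/mol, the calculation finds 80.6 kcal/mol, 2.0 kcal/mol away, outside the margin.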